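A forecaster looking at this step had the structures of both sides, the list of changing bonds and the question to answer, and it had no energy and no length from any calculation. The reaction as drawn is `C1(C)(C)S([C@H]2N([C@H]1C(=O)O)C(=O)[C@H]2[C@@H](O)C[NH2+:5][C@@:11](Oc1ccccc1)(OC(C)(C)C)[O-:7])(=O)=O.c1cc[nH:6][c:8](=[O:10])c1>>CC(C)(C)O[C@:11]([NH:5]C[C@@H]([C@H]1[C@@H]2N(C1=O)[C@@H](C(=O)O)C(S2(=O)=O)(C)C)O)([OH:7])Oc1ccccc1.[n:6]1cccc[c:8]1[OH:10]`. What happens here is a proton relay via 2-pyridone which converts a zwitterionic tetrahedral adduct into the neutral one. In the substrate, C11 bears the negatively charged O7, the positively charged N5, a tert-butoxy group and a phenoxy group. In the pyridone, N6 carries H6 and C8 carries the carbonyl oxygen O10. O7-H6 and H5-O10 form; N5-H5 and N6-H6 break.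

The forecaster reasoned that charge separation across a single carbon should be very costly in the gas phase. It expected the alkoxide oxygen O7 to be far more basic than the deprotonated pyridone nitrogen. The phenoxy and tert-butoxy groups should temper this basicity only partly. The forecaster judged that neutralising the two charges would release far more energy than the penalty for forming the hydroxypyridine tautomer. It concluded that the step should be strongly exothermic, and that the barrier should come mainly from reorganising the contacts between the partners. For the geometry, the forecaster pictured an early saddle point for so strongly downhill a step. It expected the transfer of H6 to run ahead of the transfer of H5. H6 should sit substantially displaced but slightly closer to N6 than to O7. The forecaster argued that a short contact between the partners in the reactants should compress the distance between N6 and O7.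

The source of both energies and geometries is the neural network potential OrbMol v2. The measure is gas-phase electronic energy, from the starting minimum; in that minimum the molecules form a single complex. The calculation shows a 5.2 kcal/mol barrier. The blind forecast of 2.0 kcal/mol for the barrier lies 3.2 kcal/mol under the calculated value. Just one starting arrangement and conformer of the partners was followed.

The geometry comes next, beginning on the side of H5. The reactants have N5-H5 measuring 1.05 Å at the reactant end of the path, and the products have H5-O10 of length 1.00 Å at the product end. The transition state shows N5-H5 measuring 1.20 Å at the saddle and H5-O10 at 1.30 Å at the transition state. GFN2-xTB provided the bond orders, of Wiberg's kind. The same saddle point carries a bond order of 0.53 for N5-H5 in the transition structure and a bond order of 0.35 for H5-O10. Among the carbon-oxygen bonds, the optimised structure shows a bond order of 1.13 for C11-O7 and a bond order of 1.34 for O10-C8.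

The other proton is H6. The reactants hold it with N6-H6 at 1.05 Å at the reactant end of the path, and the products hold it with O7-H6 at 1.00 Å in the path's last minimum. Its two bonds at the saddle point carry a bond order of 0.40 for N6-H6 at the transition state and a bond order of 0.46 for O7-H6. On the nitrogen side of this proton, the computed geometry has N6-H6 measuring 1.30 Å at the saddle point. The forecast of 1.20 Å for N6-H6 is 0.10 Å shorter than the calculated value. Set beside the other breaking bond, N6-H6 at the saddle point, 1.30 Å, is longer than N5-H5, 1.20 Å. On the oxygen side of the same proton, the saddle point has O7-H6 at 1.18 Å at the saddle point. The forecast of 1.32 Å for O7-H6 is 0.14 Å longer than the calculated value. The potential was fitted to ωB97M-V in def2-TZVPD. A shift fitted to DFT on similar steps lowered the energy of the saddle point by three tenths of a kcal/mol. Electronic energies contain no zero-point energy, while a hydrogen moves in this step.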